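`CO[C:3]1=[CH:7][C:9](=O)[C@H:4]1OC(F)(F)F`

The bonds that have to be made and broken lie among C3, C4, C7 and C9: `CO[C:3]1=[CH:7][C:9](=O)[C@H:4]1OC(F)(F)F>>CO/[C:3]([CH:7]=[C:9]=O)=[CH:4]\OC(F)(F)F`. The step drawn here, read from left to right, is an electrocyclic ring opening of a cyclobutenone to a vinylketene. The reactant holds a four-membered carbon ring in which C3 is joined to C7 and C4, and C9 is joined to C7 and C4. C3 and C7 share the ring double bond. C3 also bears a methoxy group through its oxygen, and C7 bears one hydrogen. C9 is the ring carbonyl carbon, double-bonded to an oxygen outside the ring and bearing no hydrogen. C4 is the saturated ring carbon: it carries one hydrogen and a trifluoromethoxy group through that group's oxygen, and it is the one stereocentre of the reactant, drawn with a defined configuration. C4 stands between the carbonyl carbon C9 and the methoxy-bearing alkene carbon C3. One bond breaks, C9-C4, and the ring is lost with it. C7-C3 drops to a single bond. C3-C4 rises to a double bond, and C9-C7 rises to a double bond. Reactant and product are isomers: every substituent stays on its carbon, and each hydrogen stays where it was. New in the open-chain product is a ketene unit, in which C9 bears C7 and the oxygen through two double bonds, and an alkene C3-C4 that carries the methoxy group on C3 and the trifluoromethoxy group on C4, drawn on the same side; C4 is a stereocentre no longer. Both barriers count from the reactant at its lowest located minimum, at B3LYP-D3(BJ)/def2-SVP in the gas phase, with geometries and harmonic frequencies of that level; in this class one molecule passes through the saddle point. The energy that vibrations keep at absolute zero, the zero-point energy, differs between starting point and saddle point: that difference is added. A correction of -1.8 kcal/mol leads from 22.1 kcal/mol in electronic energy to 20.3 kcal/mol with zero-point energy. Over 606 counted reactions of the class: a median of -1.7 kcal/mol, -1.9 kcal/mol to -1.5 kcal/mol for four in five. What to try on a further reaction of the class: take off 1.7 kcal/mol, allow a margin of 0.2 kcal/mol; at least four cases in five stayed inside that. Here: 22.1 kcal/mol less 1.7 kcal/mol leaves 20.4 kcal/mol, against 20.3 kcal/mol computed: 0.1 kcal/mol apart, inside the margin.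

How often such an estimate holds was counted on some computed cases of the class; for further cases it may hold less often.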